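In `C=C[C:1]#[N+:4][O-:7].c1coc([CH:2]=[O:6])n1>>C=C[C:1]1=[N:4][O:7][C@@H:2](c2ncco2)[O:6]1` the bonds to be made are C1-O6 and O7-C2, and the multiple bonds to be cut back are C1-N4 and O6-C2. The step drawn here, read from left to right, is a 1,3-dipolar cycloaddition of a nitrile oxide to a carbonyl group. The nitrile oxide `C=C[C:1]#[N+:4][O-:7]` carries a vinyl group on C1. C1 is triple-bonded to N4, N4 has a formal positive charge, and O7, singly bonded to N4, has a formal negative charge. The carbon-carbon double bond of the vinyl group is drawn the same on both sides of the reaction. The aldehyde `[O:6]=[CH:2]c1ncco1` holds its carbonyl group between C2 and O6. C2 bears one hydrogen and is attached to a five-membered oxazole ring, at the ring carbon that stands between the ring oxygen and the ring nitrogen. This ring, too, is drawn the same on both sides. The two molecules meet at two ends: C1 of the nitrile oxide bonds to O6 of the aldehyde, and O7 of the nitrile oxide bonds to C2 of the aldehyde. C1-N4 drops from a triple to a double bond, and O6-C2 drops to a single bond. N4-O7 is drawn as a single bond on both sides. At the saddle point the reacting atoms C1, N4, O7, C2 and O6 form a ring of five atoms. The product `C=C[C:1]1=[N:4][O:7][C@@H:2](c2ncco2)[O:6]1` contains a new five-membered ring, closed by the new bonds C1-O6 and O7-C2. C1 now bears the vinyl group, O6 and a double bond to N4. C2 now bears its hydrogen, the oxazole ring, O6 and O7, and is drawn as a stereocentre. No formal charges remain. On geometries from B3LYP-D3(BJ)/def2-SVP throughout: electronic energies in the gas phase, with barriers from the separated molecules. -5.5 kcal/mol: by so much this step's barrier moves from B3LYP/def2-SVP, 13.3 kcal/mol, to B3LYP-D3(BJ)/def2-SVP, 7.8 kcal/mol. In its class, 42 steps computed alike, the same change comes to -5.4 kcal/mol in the median and to between -6.5 kcal/mol and -4.8 kcal/mol in eight of ten: this step lies inside that span. The barrier at B3LYP/def2-SVP with the class's median added came within 1.1 kcal/mol of the barrier at B3LYP-D3(BJ)/def2-SVP in eight of ten or more of these steps: allow for as much on a next step of the class. This step's own sum, 7.9 kcal/mol, misses its barrier at B3LYP-D3(BJ)/def2-SVP by 0.1 kcal/mol: within the allowance; with nothing added the two barriers lie 5.5 kcal/mol apart; this step is one of the 42 steps counted.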